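A: Begin with the groups around the reacting atoms in `CC#Cc1ccc(-c2ccc([C@H](CO)[OH:6])s2)s1.CC(C)[C:7](=O)[n+:9]1ccc(N2CCCC2)cc1.CC(C)C(=O)[O-:8]>>CC#Cc1ccc(-c2ccc([C@H](CO)[O:6][C:7](=O)C(C)C)s2)s1.CC(C)C(=O)[OH:8].c1c[n:9]ccc1N1CCCC1`. O6 is the hydroxyl oxygen on a secondary carbon. That carbon also bears a hydroxymethyl group and a five-membered sulfur ring. C7 is a carbonyl carbon with an isopropyl group, and it is bonded to N9, the positively charged ring nitrogen. A pyrrolidine ring sits on the ring carbon opposite N9. O8 carries the negative charge of the isobutyrate.

B: And the bonds?

A: O6-C7 and H6-O8 form; C7-N9 and O6-H6 break. The step is an acyl transfer from an acyl pyridinium ion to an alcohol, with a carboxylate taking the proton.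

B: What would one expect from the structures alone?

A: The forecaster was given the structures, the changing bonds, the method and what was asked, but no number. It pictured a tight ion pair in the gas phase, with the carboxylate against the cationic ring. It reasoned that the barrier would have to pay for partly disrupting that arrangement. The forecaster thought that the pyrrolidino group would temper a potent electrophile. It argued that the carboxylate would make the alcohol more nucleophilic as the proton was pulled away. The forecaster expected charge neutralisation to run downhill as the proton moved and the oxygen attacked.

B: And the shape of the transition state?

A: The forecaster expected addition to govern it, with C7 pyramidalising as O6 approached. It reasoned that the proton should be in flight because the two oxygens had comparable gas-phase basicity. O6-H6 should be stretched beyond its normal length. The forecaster expected C7-N9 to lengthen as C7 turned tetrahedral and the pyridine prepared to leave. That bond should remain partly intact.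

B: How long are the four bonds at the transition state?

A: The computed structure shows lengths of 2.07 Å for O6-C7 and 1.13 Å for H6-O8 and 1.49 Å for C7-N9 and 1.30 Å for O6-H6 in the transition state.

B: What about C7-N9 on the reactant side?

A: The calculation returns C7-N9 of length 1.46 Å in the path's first minimum. The blind forecast of 1.66 Å for C7-N9 at the transition state lay 0.17 Å too long.

B: And the proton?

A: On the reactant side, the structure has an O6-H6 length of 1.01 Å at the path's reactant end. The blind forecast of 1.20 Å for O6-H6 at the saddle point turned out 0.10 Å too short.

B: What do the bond orders add?

A: The bond orders are Wiberg values, computed with GFN2-xTB. For the forming bonds, the saddle point shows an O6-C7 bond order of 0.25 at the saddle and an H6-O8 bond order of 0.52. For the breaking bonds, it shows a C7-N9 bond order of 0.88 and an O6-H6 bond order of 0.31.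

B: How high does the barrier lie?

A: The energies and geometries were computed with OrbMol v2 (a neural network potential). The potential stands in for ωB97M-V/def2-TZVPD. Each electronic energy holds a correction from a small network taught on like steps at the potential's target DFT level. Energies are gas-phase electronic energy, measured from the minimum at the start of the path; at the start of the path the molecules form one complex. The climb comes out as an activation barrier of 8.4 kcal/mol. The blind forecast of 11.0 kcal/mol for the barrier was 2.6 kcal/mol too high. The barrier starts from a single conformer and arrangement of the partners, and a lower one may exist.

B: And where does the step finish?

A: The calculation yields an energy of reaction of -16.6 kcal/mol from the first minimum to the last, with the products still together as one complex. Zero-point energy is not part of the electronic energies, and a hydrogen moves in this step. A hydrogen bond that is not drawn joins a hydroxyl hydrogen that stays on its atom to a carbonyl oxygen at the transition state and at the end. The path ends with the pyridine off the carbon, and a shallow adduct in between cannot be ruled out at the reference level.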